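Notes to self on the methoxide and isopropyl chloride step. On seeing the structures, the forecaster thought of a substitution at a saturated carbon, in which the oxygen would come in opposite the chlorine. What the drawing shows is plain enough. The reaction is `C[O-:1].C[CH:4](C)[Cl:3]>>C[O:1][CH:4](C)C.[Cl-:3]`. The oxygen anion carries one methyl group. C4 carries two methyl groups, one hydrogen and the chlorine. O1-C4 forms and C4-Cl3 breaks, and chloride is set free. For the names used below, partner A is `C[O-:1]`, which bears O1, and partner B is `C[CH:4](C)[Cl:3]`, which bears Cl3 and C4.

Now the forecaster's route to its guesses. The forecaster reasoned that the two methyl groups on C4 would get in the way of the incoming oxygen and would add to the barrier. It thought that chloride should leave readily in a polar medium. The forecaster argued that the medium would stabilise the localised charge of the anion in the starting complex more than the spread-out charge at the saddle point, and that this should temper the nucleophile. The forecaster assumed that the starting complex would be only weakly bound, and it thought that a hybrid functional should take something off the barrier. For the geometry, the forecaster reasoned that the step should release energy, since an anion on oxygen would be traded for a neutral ether and a well-stabilised chloride. The forecaster concluded that the transition state would not be late, and with a strong nucleophile and a good leaving group it judged that the position should be central. It pictured the bond to chlorine as stretched beyond its usual length, and it expected the bond to oxygen to be still long.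

On to the calculation, geometry before energy. As to the overall course, the path has a single stage. The bond that breaks begins with a C4-Cl3 distance of 1.88 Å at the reactant end of the path. At the saddle point the optimised structure has a C4-Cl3 distance of 2.27 Å at the transition state. The forecast of 2.35 Å for C4-Cl3 was 0.08 Å too long, which counts as a hit. The bond that forms is next, and the same structure shows an O1-C4 distance of 2.45 Å. On that distance, the forecast of 2.05 Å for O1-C4 was 0.40 Å too short. For reference, the finished ether has an O1-C4 distance of 1.43 Å at the product end of the path. The three reacting atoms make an angle O1-C4-Cl3 of 156° at the transition state.

How far have the two bonds come at that point? A note on definitions: bond orders are Wiberg bond orders in the IAO basis and charges are IAO charges, at B3LYP-D3(BJ)/ma-def2-SVP (with p functions on hydrogen). The saddle point carries a bond order of 0.19 for O1-C4 at the transition state and a bond order of 0.51 for C4-Cl3. In terms of progress, O1-C4 has made 17% of its change in bond order, while C4-Cl3 has made 43% of its change in bond order. Averaged, on average the two forming and breaking bonds stand at 30% of their change in bond order. Where the saddle point lies on the path: the blind forecast that the transition state would be central does not hold: the saddle point is early.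

The charges are worth writing down as pairs. Chlorine goes from -0.24 e on Cl3 at the reactant end of the path to -0.60 e on Cl3 at the transition state. Oxygen goes from -0.97 e on O1 at the reactant end of the path to -0.87 e on O1 at the transition state. Between the two molecules, partner A has given up 0.17 e of charge at the transition state. On the frontier orbitals, the gap from the HOMO of partner A to the LUMO of partner B at B3LYP-D3(BJ)/ma-def2-SVP (with p functions on hydrogen), 4.9 eV, is smaller than the gap from the HOMO of partner B to the LUMO of partner A at B3LYP-D3(BJ)/ma-def2-SVP (with p functions on hydrogen), 8.9 eV.

Then the energies, and the convention for them: what follows is free energy (harmonic, 1 M) at B3LYP-D3(BJ)/def2-TZVP on geometries from B3LYP-D3(BJ)/ma-def2-SVP (with p functions on hydrogen) in a conductor-like polarizable continuum model of acetonitrile wherever nothing else is named, with each barrier counted from the complex of the two partners; the geometries were optimised in that medium too. From end to end the calculation finds a -43.9 kcal/mol reaction energy in free energy (harmonic, 1 M) between the minima at the two ends of the path at B3LYP-D3(BJ)/def2-TZVP//B3LYP-D3(BJ)/ma-def2-SVP (with p functions on hydrogen) in a conductor-like polarizable continuum model of acetonitrile. The effect of the medium is worth a line in these notes: going from the gas phase to a conductor-like polarizable continuum model of acetonitrile at B3LYP-D3(BJ)/ma-def2-SVP (with p functions on hydrogen), both on the geometries optimised in a conductor-like polarizable continuum model of acetonitrile, in electronic energy, raises the barrier, counted from the separated molecules, by 22.2 kcal/mol. I also want the spread over functionals on record. One of the other functionals gives a barrier of 13.5 kcal/mol in free energy (harmonic, 1 M) above the complex of the two partners at M06-2X/def2-TZVP//B3LYP-D3(BJ)/ma-def2-SVP (with p functions on hydrogen) in a conductor-like polarizable continuum model of acetonitrile. Another gives a barrier of 14.5 kcal/mol in free energy (harmonic, 1 M) above the complex of the two partners at ωB97X-D/def2-TZVP//B3LYP-D3(BJ)/ma-def2-SVP (with p functions on hydrogen) in a conductor-like polarizable continuum model of acetonitrile. The value to keep for this step is a barrier of 10.2 kcal/mol in free energy (harmonic, 1 M) above the complex of the two partners at B3LYP-D3(BJ)/def2-TZVP//B3LYP-D3(BJ)/ma-def2-SVP (with p functions on hydrogen) in a conductor-like polarizable continuum model of acetonitrile. The blind forecast of 18.0 kcal/mol for the barrier in free energy (harmonic, 1 M) above the complex of the two partners at B3LYP-D3(BJ)/def2-TZVP//B3LYP-D3(BJ)/ma-def2-SVP (with p functions on hydrogen) in a conductor-like polarizable continuum model of acetonitrile was 7.8 kcal/mol too high.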